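An aryl ring with a methoxy group meta to sulfur sits on the sulfur atom, and two methyl groups sit on the carbon beside the alkyne, in `COc1cccc([S@:1](=O)[O:7][C:2](C)(C)[C:8]#[CH:5])c1>>COc1cccc([S:1](=O)([CH:5]=[C:8]=[C:2](C)C)=[O:7])c1`. As drawn, from left to right, this step is a [2,3] rearrangement of a propargyl sulfinate to an allenyl sulfone. In the reactant, S1 is a stereocentre drawn with a defined configuration; it bears the aryl ring, an unlabelled oxo oxygen and the single-bonded O7, and a lone pair occupies its remaining position. O7 links S1 to C2, which bears the two methyl groups and C8. C8 is triple-bonded to C5, the terminal alkyne carbon, which carries one hydrogen. At the saddle point, the reacting atoms S1, O7, C2, C8 and C5 form a ring of five atoms. The new bond C5-S1 forms, joining the terminal carbon to sulfur, and C2-O7 breaks, leaving O7 attached to sulfur alone. O7-S1 rises to a double bond. In the product, S1 carries two oxo oxygens, the aryl ring and C5, and it is no stereocentre. C8-C2 rises to a double bond, while C5-C8, a triple bond in the reactant, is a double bond in the product. These atoms make up the allenyl unit: C5 bears sulfur and a hydrogen, C8 bears nothing beyond its two double bonds, and C2 bears the two methyl groups. The structures are the gas-phase ones throughout, and a solvent model is laid on them in single-point calculations; one level serves throughout, B3LYP-D3(BJ)/def2-SVP, and the energies are electronic; a barrier is counted from the reactant at its lowest located minimum. This step's barrier is 30.0 kcal/mol in the gas phase and 29.2 kcal/mol in a conductor-like polarizable continuum model of toluene, and the shift is -0.8 kcal/mol. Looking at all 85 counted steps of this class, a median shift of -1.0 kcal/mol is found, and a span of -1.6 kcal/mol to -0.7 kcal/mol for eight of ten; this step is not one of the counted; it lies within that span. When a further step of the class is taken up, the barrier in the gas phase less 1.0 kcal/mol serves as the estimate of the one in the conductor-like model of toluene; that estimate has a margin of 0.6 kcal/mol, the span's greatest distance from the median; what the margin covers is the shift's spread among the counted steps, not a model's error; at 0.6 kcal/mol the margin is over half of the median's 1.0 kcal/mol: the rule says which way the barrier shifts rather than how far. On the present step 30.0 kcal/mol less 1.0 kcal/mol comes out at 29.0 kcal/mol; computed in the conductor-like model of toluene, the barrier is 29.2 kcal/mol, a distance of 0.2 kcal/mol, inside the margin; without the 1.0 kcal/mol of the rule the gap is 0.8 kcal/mol.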